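Let us start with what the forecaster could see, and what not. On the board stood the two structures, the list of bonds that change, the method and the medium. No energy, no length and no bond order of the calculation was on view.

The reactant is `C#[C:5][CH:7](C[C:9](O)=[O:4])[NH2:3]` and the product is `[H]/[N:3]=[CH:7]/C[C:9](O)([OH:4])[C:5]#C`. We read the change off the drawing. The ethynyl group hangs on C7 through C5, and C7 also carries the amino nitrogen N3. One methylene group further on sits the acid carbon C9 with its carbonyl oxygen O4. In the step C7-C5 breaks and C9-C5 forms, so the ethynyl group moves from one carbon to the other. In the same step N3-H3 breaks and O4-H3 forms. The bond C7-N3 rises to a double bond, and C9-O4 drops to a single bond. The reacting atoms C5, C7, N3, H3, O4 and C9 close a ring of six atoms.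

Now the reasoning from the structures alone. The forecaster reasoned that the migrating carbon would have to be partly bonded to both its old and its new partner. It thought that a carbon-carbon sigma bond and the carbonyl pi bond would be paid for at once. The forecaster judged that the alkyne and the proton transfer to oxygen would give back only a small share of that cost. From this one would expect a costly climb. On the energy balance the forecaster argued that an imine beside a carbon with two hydroxyl groups should lie above an amine beside a carboxylic acid. The forecaster concluded that the transition state should therefore come late. It pictured the new carbon-carbon bond as already rather short and expected the old one stretched beyond its starting length, with C5 expected to lean toward C9.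

We turn to the calculation, and we begin with the geometry of the carbon shift. For the new bond the calculation gives C9-C5 at 2.00 Å at the transition state, against C9-C5 at 1.49 Å at the product end of the path. On this length: the blind forecast of 2.05 Å for C9-C5 at the transition state was 0.05 Å too long, which counts as a hit. For the old bond the calculation starts from C7-C5 at 1.48 Å at the reactant end of the path and gives C7-C5 at 2.38 Å at the transition state. On this length: the forecast of 2.15 Å for C7-C5 was 0.23 Å too short.

The hydrogen is the next thing to ask about. At the saddle point the calculation gives N3-H3 at 1.08 Å and O4-H3 at 1.59 Å.

How far has each bond come? A word on terms before we answer: by bond order is meant the Wiberg bond order in the IAO basis, by charge the IAO charge, at B3LYP-D3(BJ)/def2-SVP. For the two carbon-carbon bonds, C7-C5 has covered 84% of the way to its product bond order at the transition state, and C9-C5 has covered 47% of the way to its product bond order. For the two bonds to the hydrogen, N3-H3 has covered 24% of the way to its product bond order, and O4-H3 has covered 21% of the way to its product bond order. Over the whole set, the four forming and breaking bonds have made 44% of their change in bond order on average. On the place of the saddle point: the blind forecast that the transition state would be late does not hold: the saddle point is central.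

What does the sequence along the path look like? As the calculation has it, the path runs in one stage, and along the path C9-C5 lags behind C7-C5. For the hydrogen, along the path N3-H3 and O4-H3 change together.

That leaves the energies, and we fix the convention: unless something else is named, an energy here is an electronic energy at ωB97M-V/def2-TZVP on geometries from B3LYP-D3(BJ)/def2-SVP in the gas phase, and a barrier is counted from the minimum at the reactant end of the path. Between the two ends the calculation gives a reaction energy of 24.4 kcal/mol in electronic energy between the minima at the two ends of the path at ωB97M-V/def2-TZVP//B3LYP-D3(BJ)/def2-SVP in the gas phase. For the climb itself we look at two other methods, which give a barrier of 67.0 kcal/mol in electronic energy above the minimum at the reactant end of the path at B3LYP-D3(BJ)/def2-SVP in the gas phase and a barrier of 70.7 kcal/mol in electronic energy above the minimum at the reactant end of the path at M06-2X/def2-TZVP//B3LYP-D3(BJ)/def2-SVP in the gas phase. The reference method gives a barrier of 69.3 kcal/mol in electronic energy above the minimum at the reactant end of the path at ωB97M-V/def2-TZVP//B3LYP-D3(BJ)/def2-SVP in the gas phase. On the height of the climb: the blind forecast of 56.0 kcal/mol for the barrier in electronic energy above the minimum at the reactant end of the path at ωB97M-V/def2-TZVP//B3LYP-D3(BJ)/def2-SVP in the gas phase was 13.3 kcal/mol too low.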